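Which bonds change in the step `COC[CH2:9][CH2:6][O:7][C:1](SC)=[S:3]>>COC[CH:9]=[CH2:6].CS[C:1](=[O:7])[SH:3]`, and how far is its barrier corrected?

The ring in which the bonds change holds six reacting atoms at the saddle point: H9, S3, C1, O7, C6 and C9, taken in that sequence around the ring. As drawn, from left to right, this step is a Chugaev elimination.

The reactant `COC[CH2:9][CH2:6][O:7][C:1](=[S:3])SC` has a chain of three methylene carbons. The carbon at one end of the chain bears a methoxy group and stands outside the ring of reacting atoms. The middle carbon is C9, which bears H9 and a second hydrogen. The carbon at the other end is C6, which bears two hydrogens and O7. O7 links C6 to C1, the carbon of a thiocarbonyl group. C1 bears three substituents: O7, the terminal sulfur S3 through a double bond, and a methylthio group through a single bond. The reactant as drawn has no ring and no formal charge.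

Of the two hydrogens on C9, H9 is the reacting one: H9-C9 breaks and H9-S3 forms. C6-O7 breaks as well, and the molecule separates into two products. Three further bonds change their order: C9-C6 rises to a double bond, O7-C1 rises to a double bond, and C1-S3 drops to a single bond.

The first product is `[CH2:6]=[CH:9]COC`. Its new feature is the terminal double bond between C9 and C6: C6 is now a methylene end, and C9 bears one hydrogen and the methoxymethyl group. The second product is `CS[C:1](=[O:7])[SH:3]`. Its new features are the carbonyl group of C1 and O7 and the thiol group of S3 and the former H9, and C1 still bears the methylthio group.

In this class one molecule passes through the saddle point; level, geometries and harmonic frequencies: B3LYP-D3(BJ)/def2-SVP; an ideal gas, 298.15 K, 1 atm; barriers count from the reactant at its lowest located minimum. From electronic to Gibbs free energy a barrier adds three changes: zero-point energy, thermal enthalpy, and entropy times minus the temperature. A correction of -4.6 kcal/mol leads from 41.4 kcal/mol in electronic energy to 36.8 kcal/mol in free energy. 109 reactions of the class are counted: their median correction is -4.8 kcal/mol, and four of five run from -5.9 kcal/mol to -3.2 kcal/mol; here it lies inside that range. Among these reactions a correction of -4.8 kcal/mol brought the electronic barrier to the one in free energy, within a margin of 1.6 kcal/mol, in at least four cases in five. Here: 41.4 kcal/mol less 4.8 kcal/mol leaves 36.6 kcal/mol, against 36.8 kcal/mol computed: 0.2 kcal/mol apart, inside the margin.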